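Which bonds have to be made and broken in `C[N+:3](C)([C@@H:9](CCc1ccco1)[CH3:1])[O-:5]>>c1coc(CC[CH:9]=[CH2:1])c1.C[N:3](C)[OH:5]`?

H1-O5 is the new bond, and H1-C1 and C9-N3 are lost. As drawn, from left to right, this step is a Cope elimination. On the left stands one molecule, an amine oxide. N3 carries a formal positive charge and four substituents: two methyl groups, O5 and C9. O5 carries the formal negative charge and has N3 as its one partner. C9 is a stereocentre with one hydrogen, the methyl carbon C1 and a chain of two methylene groups. That chain ends at a furan ring, on the ring carbon next to the ring oxygen. H1 is one of the three hydrogens on C1. On the right stand two neutral molecules. H1 passes from C1 to O5, and O5 becomes a hydroxyl oxygen on N3. N3 now has three substituents and no formal charge, in a hydroxylamine with two methyl groups on its nitrogen. The other product is an alkene: C1-C9 rises to a double bond, C1 is a methylene end, and C9 holds one hydrogen and the chain to the furan ring. C9 is no stereocentre on this side.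

One set of geometries, optimised at B3LYP-D3(BJ)/def2-SVP, serves both levels; by reaction energy is meant the difference between the separate, relaxed molecules of the two sides; all energies are electronic energies in the gas phase. This step's reaction energy is -0.4 kcal/mol at B3LYP/def2-SVP and 8.2 kcal/mol at B3LYP-D3(BJ)/def2-SVP: a shift of +8.6 kcal/mol; the reaction energy's sign turns between the two levels. Within the class, over 81 counted steps, the same change of level shifts the reaction energy by +8.3 kcal/mol in the median, by +6.8 kcal/mol to +10.5 kcal/mol in eight of ten; among those counted, this step lies inside that span. With a further step of this class in hand, its reaction energy at B3LYP/def2-SVP plus 8.3 kcal/mol stands for the one at B3LYP-D3(BJ)/def2-SVP, usually to within 2.2 kcal/mol, that span's farthest reach from its median; that margin is on the change of level alone. Applied to this step, the rule turns -0.4 kcal/mol into 7.9 kcal/mol (plus 8.3 kcal/mol); the calculation at B3LYP-D3(BJ)/def2-SVP has 8.2 kcal/mol; the difference, 0.3 kcal/mol, is inside the margin; taken over unchanged, the value at B3LYP/def2-SVP would lie 8.6 kcal/mol from the one at B3LYP-D3(BJ)/def2-SVP.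

How often such an estimate holds was counted on some computed cases of the class; for further cases it may hold less often.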